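`O=[C:7]1[CH:3]=[C:2](c2ccncc2)[C@@H:4]1F`

The bonds to be made and broken lie between C7, C3, C2 and C4 in `O=[C:7]1[CH:3]=[C:2](c2ccncc2)[C@@H:4]1F>>O=[C:7]=[CH:3]/[C:2](c1ccncc1)=[CH:4]\F`: C7-C4 is to break, and C7-C3, C2-C4 and C3-C2 change their drawn order. The step drawn here, read from left to right, is an electrocyclic ring opening of a cyclobutenone to a vinylketene. The reactant, `O=[C:7]1[CH:3]=[C:2](c2ccncc2)[C@@H:4]1F`, is a four-membered carbocycle that carries a ketone carbonyl, one ring double bond, a pyridine ring and a fluorine. The product, `O=[C:7]=[CH:3]/[C:2](=[CH:4]\F)c1ccncc1`, is an open chain in which a ketene is joined to a fluoroalkene. C7 is the carbonyl carbon, and its bond to C4, C7-C4, is gone on the product side. C7-C3 rises to a double bond, and C7 is then the central carbon of the ketene, between its oxygen and C3. C3-C2 drops to a single bond, the link between the ketene and the alkene. C2-C4 rises to a double bond, the alkene of the product. C2 carries the pyridine ring, joined through the ring carbon opposite the ring nitrogen. C4 carries the fluorine and one hydrogen and is drawn as a stereocentre in the reactant. In the product, the double bond C2-C4 is drawn with a defined geometry, the fluorine cis to C3 and trans to the pyridine ring. In this class one molecule becomes another; both reaction energies are taken between the reactant and the product, each at its lowest located minimum, the reactant side's energy being taken off the product side's; geometries, harmonic frequencies and energies are all computed at B3LYP-D3(BJ)/def2-SVP in the gas phase. The correction of this step is -1.0 kcal/mol: its reaction energy is -3.7 kcal/mol in electronic energy and -4.7 kcal/mol with zero-point energy. Every vibration keeps some energy even at absolute zero, its zero-point energy; no molecule is gained or lost here, so the correction reflects stiffer or softer vibrations, not more or fewer of them. Leaving the class aside and counting all 14,077 computed steps in which one molecule becomes another, none larger than 26 non-hydrogen atoms, the corrections have their median at 0.0 kcal/mol; -0.9 kcal/mol to +1.8 kcal/mol holds four in five; for a step whose class is not counted, that gives: the electronic reaction energy as it stands, margin 1.8 kcal/mol. For the 919 steps counted in this class alone the correction has a median of -1.0 kcal/mol and spans -1.3 kcal/mol to -0.6 kcal/mol in four cases of five; the step told here stands inside that range. Knowing the class sharpens the estimate: take 1.0 kcal/mol off the electronic reaction energy of a further step to reach the one with zero-point energy, margin 0.4 kcal/mol, that range's farthest reach from its median; what the margin covers is the correction's spread, not the error of a reaction energy. Here the rule by the count of molecules leaves -3.7 kcal/mol as it stands, and the calculation gives -4.7 kcal/mol: a gap of 1.0 kcal/mol, inside that rule's margin of 1.8 kcal/mol. With the class's median, -3.7 kcal/mol less 1.0 kcal/mol, the estimate for this step, -4.7 kcal/mol, meets the computed value to the tenth; the nearer estimate is the class's.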